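What does one group on the diazo carbon do to the transition state of this cycloaddition? We put two reactions side by side on the board. Both use the same alkyne, `C[C:9]#[C:3]Br`. One diazo partner, `COC(=O)[CH:5]=[N+:4]=[N-:1]`, carries a methoxycarbonyl group on C5, and the other, `[N-]=[N+]=Cc1ccc(Cl)cc1`, carries a 4-chlorophenyl group at that position. Everything else stays as it is.

Where does this group sit relative to the reacting atoms? We follow the arrows. C5-C9 forms at one end of the diazo unit and N1-C3 forms at the other, so a five-membered ring closes in the product. The varied group therefore stands directly on an atom that receives a new bond, and N1 lies two atoms away from it along the diazo unit. Three questions are open. Does the barrier change, and in which direction? Do the two new bonds differ between the members? What happens to the charge at each end of the diazo unit?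

We begin with the energies. Unless something else is named, an energy here is an electronic energy at ωB97M-V/def2-TZVP on geometries from B3LYP-D3(BJ)/def2-SVP in the gas phase, and a barrier is counted from the separated molecules. In the calculation, going from the methoxycarbonyl member to the 4-chlorophenyl member lowers the barrier in electronic energy above the separated molecules at ωB97M-V/def2-TZVP//B3LYP-D3(BJ)/def2-SVP in the gas phase by 3.4 kcal/mol, from 20.7 kcal/mol to 17.3 kcal/mol.

Now we look at the two saddle points. Bond orders are Wiberg bond orders in the IAO basis and charges are IAO charges, at B3LYP-D3(BJ)/def2-SVP. The transition state is early in both members. The group is attached to C5, and the bond to ask about next is C5-C9, then N1-C3 at the other end. The two members are about the same in the C5-C9 distance, the N1-C3 distance, the charge on C9 and the charge on C3, all at the transition state.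

We stay with the atom that carries the group and look at its charge. At this atom, the charge on C5 at the transition state of the 4-chlorophenyl member, -0.13 e, is more positive than that at the transition state of the methoxycarbonyl member, -0.18 e. Then we cross to the other end of the diazo unit, where the charge on N1 at the transition state of the methoxycarbonyl member, -0.04 e, is more positive than that at the transition state of the 4-chlorophenyl member, -0.07 e.

Where does each member end up once the ring has closed? For the finished step, the reaction energy in electronic energy between the separate, relaxed molecules of the two sides at ωB97M-V/def2-TZVP//B3LYP-D3(BJ)/def2-SVP in the gas phase for the methoxycarbonyl member, -52.1 kcal/mol, is higher than that for the 4-chlorophenyl member, -57.3 kcal/mol.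

We finish with the energies from the geometry calculation itself: the barrier in electronic energy above the separated molecules at B3LYP-D3(BJ)/def2-SVP in the gas phase for the 4-chlorophenyl member, 14.1 kcal/mol, is lower than that for the methoxycarbonyl member, 16.6 kcal/mol.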